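`C[NH:6][C:5](O)(O)[CH:9]=[CH2:3]`

C3-N6 to make, N6-C5 to break: that is the task set by `C[NH:6][C:5](O)(O)[CH:9]=[CH2:3]>>C[NH:6][CH2:3][CH:9]=[C:5](O)O`.

A class here gathers steps in which the same bonds change; in this step a carbon-nitrogen bond forms, a carbon-nitrogen bond breaks, a carbon-carbon single bond becomes a double bond and a carbon-carbon double bond becomes a single bond; its fellow members are steps that start from one molecule, from two public data sets, recomputed here.

Of a structure only the changing bonds, and which of them have an atom in common, decide on membership; 9 non-hydrogen atoms is the largest member's size.

What does the reactant carry at its reacting atoms? It is an open chain with a three-carbon unit at its core. C3 is a terminal methylene end, double-bonded to C9. C9 bears one hydrogen and is singly bonded to C5. C5 has four single bonds, to C9, to N6 and to two hydroxyl groups. N6 is an amine nitrogen bearing one hydrogen and one methyl group.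

Which bonds change between these atoms? N6-C5 breaks and C3-N6 forms, so the nitrogen stands at the opposite end of the three-carbon unit in the product. C3-C9 drops to a single bond, and C5-C9 rises to a double bond.

What is new in the product? C3 is now a methylene group bonded to N6, and C5 is an alkene carbon bearing its two hydroxyl groups, with C9 as its double-bond partner.

What shape do the reacting atoms take at the saddle point? C3, C9, C5 and N6 form a ring of four atoms there.

The two barriers are taken from the minimum at the reactant end of the path; one level serves throughout, B3LYP-D3(BJ)/def2-SVP in the gas phase, for geometries and harmonic frequencies too; in this class one molecule passes through the saddle point.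

At absolute zero the vibrations still hold energy, the zero-point energy; its change up to the saddle point corrects the electronic barrier.

For this step the calculation gives 66.5 kcal/mol in electronic energy and 64.5 kcal/mol with zero-point energy: its correction is -2.0 kcal/mol.

In the 165 steps counted for this class the median correction is -1.8 kcal/mol, four in five from -2.9 kcal/mol to -1.1 kcal/mol; this step's correction lies inside that range.

On a further step of the class take 1.8 kcal/mol off the electronic barrier and keep a margin of 1.1 kcal/mol: that held in at least four of five counted steps.

For this step the median correction gives 64.7 kcal/mol, the computed barrier 64.5 kcal/mol: a gap of 0.2 kcal/mol, inside the margin.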